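In `C[N:1]=[N+:8]=[N-:5].COC(OC)[CH:4]=[C:3](C)C>>COC(OC)[C@@H:4]1[N:5]=[N:8][N:1](C)[C:3]1(C)C`, the azide chain runs N1, N8, N5, with a methyl group on N1 and nothing further on the terminal N5. On the alkene, C3 bears two methyl groups, while C4 bears one hydrogen and a carbon with two methoxy groups. N1-C3 and N5-C4 are the new bonds. The drawn product holds a ring of five atoms. As drawn, from left to right, this step is a 1,3-dipolar cycloaddition of an azide to an alkene.

From these structures the forecaster expected a sluggish addition. It reasoned that the frontier orbitals of an azide would match a plain alkene only moderately. The methoxy-bearing group on C4 should give no large acceleration. The forecaster thought the two methyl groups on C3 and the methoxy-bearing group would push the barrier upward. For the reaction energy, the forecaster reasoned that two pi bonds would be traded for two sigma bonds and a five-membered ring. It expected a moderate release of energy because the new sigma bonds would be comparatively weak. The quaternary ring carbon and the loss of the trisubstituted alkene should each cost some of that energy.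

How high, then, does the saddle point lie? Unless the sentence names something else, read every energy as electronic energy at ωB97M-V/def2-TZVP on geometries from B3LYP-D3(BJ)/def2-SVP in the gas phase and every barrier as measured from the separated molecules. The calculation gives the step an 18.9 kcal/mol barrier in electronic energy above the separated molecules at ωB97M-V/def2-TZVP//B3LYP-D3(BJ)/def2-SVP in the gas phase. The blind forecast of 26.0 kcal/mol for the barrier in electronic energy above the separated molecules at ωB97M-V/def2-TZVP//B3LYP-D3(BJ)/def2-SVP in the gas phase turned out 7.1 kcal/mol too high.

Other kinds of energy can be quoted for this same saddle point, and each gives a barrier of its own. The first correction yields a 20.2 kcal/mol barrier in electronic energy with zero-point energy above the separated molecules at ωB97M-V/def2-TZVP//B3LYP-D3(BJ)/def2-SVP in the gas phase. The enthalpy of activation is the enthalpy difference between the transition state and the starting point, which adds zero-point, thermal and pressure-volume terms to the electronic energy. The step then has a 19.4 kcal/mol barrier in enthalpy above the separated molecules at ωB97M-V/def2-TZVP//B3LYP-D3(BJ)/def2-SVP in the gas phase. The next kind of energy yields a 34.0 kcal/mol barrier in free energy (harmonic, 1 atm) above the separated molecules at ωB97M-V/def2-TZVP//B3LYP-D3(BJ)/def2-SVP in the gas phase. The treatment of low modes yields a 34.0 kcal/mol barrier in free energy (low modes after Grimme, 1 atm) above the separated molecules at ωB97M-V/def2-TZVP//B3LYP-D3(BJ)/def2-SVP in the gas phase. A change of standard state yields a 32.1 kcal/mol barrier in free energy (low modes after Grimme, 1 M) above the separated molecules at ωB97M-V/def2-TZVP//B3LYP-D3(BJ)/def2-SVP in the gas phase. The harmonic treatment at that standard state yields a 32.1 kcal/mol barrier in free energy (harmonic, 1 M) above the separated molecules at ωB97M-V/def2-TZVP//B3LYP-D3(BJ)/def2-SVP in the gas phase.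

The zero of the count is a choice too. A second starting point gives a 25.2 kcal/mol barrier in electronic energy above the complex of the two partners at ωB97M-V/def2-TZVP//B3LYP-D3(BJ)/def2-SVP in the gas phase. In free energy with the low-mode treatment, it gives a 27.0 kcal/mol barrier in free energy (low modes after Grimme, 1 atm) above the complex of the two partners at ωB97M-V/def2-TZVP//B3LYP-D3(BJ)/def2-SVP in the gas phase. Counted from the complex of the two partners the barrier in electronic energy at B3LYP-D3(BJ)/def2-SVP in the gas phase is 8.2 kcal/mol higher than counted from the separated molecules. The depth of the complex is no sharp number here: in a double-zeta basis close partners borrow each other's basis functions, and that lowers both the complex and the transition state by a few kcal/mol against the separated molecules.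

The remaining question is where the step leads. The path has a reaction energy that comes to -23.3 kcal/mol in electronic energy between the minima at the two ends of the path at ωB97M-V/def2-TZVP//B3LYP-D3(BJ)/def2-SVP in the gas phase. The path also has a reaction energy that comes to -18.2 kcal/mol in electronic energy between the minima at the two ends of the path at B3LYP-D3(BJ)/def2-SVP in the gas phase. The step has a reaction energy that comes to -35.0 kcal/mol in electronic energy between the separate, relaxed molecules of the two sides at ωB97M-V/def2-TZVP//B3LYP-D3(BJ)/def2-SVP in the gas phase. The blind forecast of -20.0 kcal/mol for the reaction energy in electronic energy between the separate, relaxed molecules of the two sides at ωB97M-V/def2-TZVP//B3LYP-D3(BJ)/def2-SVP in the gas phase turned out 15.0 kcal/mol too high.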